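`C=C/[CH:3]=[CH:1]\[CH:5]=[CH:6]/[CH2:2]C(N)=O>>C=C[CH2:3]/[CH:1]=[CH:5]\[CH:6]=[CH:2]\C(N)=O`

`C=C/[CH:3]=[CH:1]\[CH:5]=[CH:6]/[CH2:2]c1ccoc1>>C=C[CH2:3]/[CH:1]=[CH:5]\[CH:6]=[CH:2]\c1ccoc1`

Read from left to right, both reactions drawn here are of one class: each is a [1,5]-sigmatropic hydrogen shift.

The one change between the two structures is the group on C2: a carbamoyl group in the carbamoyl member, a 3-furyl group in the 3-furyl member. The carbamoyl group is a carbon with a double bond to oxygen and a single bond to an amino nitrogen. The 3-furyl group is a furan, a five-membered ring of four carbons and one oxygen, attached through a ring carbon that has no bond to that oxygen. The rest of each reactant is the same: an open chain of seven carbons with three double bonds in a row, a vinyl group on C3, and a saturated carbon, C2, at the other end, carrying H2. In both members H2-C2 breaks and H2-C3 forms in the same step, which carries H2 across the five-carbon stretch C2, C6, C5, C1, C3. Along that stretch, C1-C3 drops to a single bond, C5-C1 rises to a double bond, C6-C5 drops to a single bond and C2-C6 rises to a double bond. The changed group therefore stands directly on a reacting atom. Each product is again an open-chain triene: C3 is now a saturated carbon between the vinyl group and a conjugated diene, and the changed group stands on a double-bond carbon at the end of that diene.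

Either member's barrier starts from the reactant at its lowest located minimum; gaps of 1.0 kcal/mol or less are left uncalled; the level and the medium stay the same throughout: B3LYP-D3(BJ)/def2-SVP, in the gas phase; no structure is optimised anew for the other kind of energy: geometries and harmonic frequencies are those of B3LYP-D3(BJ)/def2-SVP; the free energies are for 298.15 K, each molecule taken as an ideal gas at 1 atm.

In electronic energy, the carbamoyl member has a barrier of 37.6 kcal/mol and the 3-furyl member one of 36.4 kcal/mol; the 3-furyl member's is the lower by 1.2 kcal/mol.

The carbamoyl member's barrier stands at 35.8 kcal/mol and the 3-furyl member's at 35.0 kcal/mol in free energy: the two lie 0.8 kcal/mol apart, too close to call.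

With the change of the kind of energy the carbamoyl member's barrier moves by -1.8 kcal/mol and the 3-furyl member's by -1.4 kcal/mol; with its sign, as the 3-furyl member's barrier less the carbamoyl member's, the gap reads -1.2 kcal/mol and then -0.8 kcal/mol: a move of 0.4 kcal/mol.

With 243 pairs of 139 reactions of this class counted, a gap moves by 0.3 kcal/mol in the median where a barrier moves by 1.7 kcal/mol (sizes alone), and by 0.7 kcal/mol or less in eight pairs of ten; of the 113 pairs whose gap is called in electronic energy, the order in free energy is the same in 102, the reverse in none and too close to call in 11; this pair is one of those counted.

With a further pair of the class in view, the gap in electronic energy stands for the gap in free energy, give or take 0.7 kcal/mol in eight cases of ten; the barriers themselves move at least twice as far: 1.7 kcal/mol in the median against 0.3 kcal/mol; these numbers leave aside how near the harmonic treatment comes to the truth.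

This pair's own move of the gap, 0.4 kcal/mol, lies within the 0.7 kcal/mol that covers eight cases of ten; the 3-furyl member has the lower barrier in electronic energy; in free energy the two are too close to call.

How often such an estimate holds was counted on some computed cases of the class; for further cases it may hold less often.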